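How high is the barrier for this step, and what does its transition state look like: `FC(F)(F)[C:2]#[N+:4][S-:8].CC(C)(C)[C:5]#[CH:3]>>CC(C)(C)[c:5]1[c:2](C(F)(F)F)[n:4][s:8][cH:3]1`?

Let us start where the forecaster started, with the structures alone. On seeing them, the forecaster thought that the trifluoromethyl group on C2 would withdraw electron density and make the dipole electrophilic.

As drawn, from left to right, this step is a 1,3-dipolar cycloaddition of a nitrile sulfide to an alkyne.

To be exact about the players, partner A is `FC(F)(F)[C:2]#[N+:4][S-:8]`, which bears C2, N4 and S8, and partner B is `[CH:3]#[C:5]C(C)(C)C`, which bears C3 and C5. In partner A, C2 carries the trifluoromethyl group and is joined to N4 by a triple bond, and N4 carries S8. In partner B, C5 carries the tert-butyl group, and C3 is the terminal carbon with its hydrogen. Two bonds form, C2-C5 and S8-C3. The product `CC(C)(C)[c:5]1[cH:3][s:8][n:4][c:2]1C(F)(F)F` holds a five-membered ring. Going around it, one meets C5, C2, N4, S8 and C3.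

Now follow the forecaster's reasoning from there. The forecaster reasoned that the main interaction should run from the filled pi orbital of the alkyne into the empty orbital of the dipole, with its largest lobe on the carbon end. That should engage C2-C5 early and at a short distance. The forecaster judged the sulfur end soft and polarizable. It reasoned that S8-C3 would be a long bond in the product and would stay considerably longer at the transition state. The forecaster expected a highly reactive dipole with a small distortion cost. It reasoned that the strong release of energy on closing the ring would pull the transition state toward the reactant side. The tert-butyl group on C5 would come to stand beside the trifluoromethyl group on C2, and the forecaster thought that this should add to the barrier. The forecaster concluded with one value for the barrier, an early transition state and one length for each of C2-C5 and S8-C3, the second the longer of the two.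

Let us now look at the optimised transition state, one contact at a time. The saddle point has a C2-C5 distance of 2.49 Å at the transition state. The forecast of 2.25 Å for C2-C5 came out 0.24 Å too short. On the sulfur side the structure shows an S8-C3 distance of 2.65 Å. The forecast of 2.55 Å for S8-C3 came out 0.10 Å too short, which counts as a hit. The finished ring carries a C2-C5 distance of 1.45 Å at the product end of the path and an S8-C3 distance of 1.72 Å.

Distances are one measure of progress, and bond orders are another. To read them properly, note that the charges are IAO charges and the bond orders are of Wiberg's kind, in the IAO basis, at B3LYP-D3(BJ)/def2-SVP. The saddle point carries C2-C5 with a bond order of 0.22 at the transition state and S8-C3 with a bond order of 0.24. The two multiple bonds of the partners appear as C2-N4 with a bond order of 2.13 and C5-C3 with a bond order of 2.62. Put on a common scale, C2-C5 stands at 18% of its change in bond order, and S8-C3 stands at 20% of its change in bond order. On average the two forming bonds stand at 19% of their change in bond order. The blind forecast that the transition state would be early holds: this is an early transition state. At the transition state, S8-C3 and C2-C5 are about equally far along. Along the path S8-C3 and C2-C5 change together, and along the path the bonds change in one stage.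

That leaves the energy, which is the other half of your question. For what comes next, energies are given in electronic energy at ωB97M-V/def2-TZVP//B3LYP-D3(BJ)/def2-SVP in the gas phase, unless something else is named, and a barrier is counted from the separated molecules. The price of bending the two molecules is the place to begin: the electronic distortion energy of partner B at B3LYP-D3(BJ)/def2-SVP in the gas phase, 10.6 kcal/mol, is smaller than that of partner A, 12.4 kcal/mol. The two bent partners then meet with an electronic interaction energy of -16.6 kcal/mol between the two distorted partners at the transition state at B3LYP-D3(BJ)/def2-SVP in the gas phase. The 12.4 kcal/mol of electronic energy to distort partner A, the 10.6 kcal/mol of electronic energy to distort partner B and the electronic interaction energy of -16.6 kcal/mol between them add up to the barrier of 6.4 kcal/mol in electronic energy above the separated molecules at B3LYP-D3(BJ)/def2-SVP in the gas phase. The step as a whole has a reaction energy in electronic energy between the separate, relaxed molecules of the two sides at ωB97M-V/def2-TZVP//B3LYP-D3(BJ)/def2-SVP in the gas phase that comes to -94.2 kcal/mol. For the climb itself, the calculation reaches a barrier of 10.9 kcal/mol in electronic energy above the separated molecules at ωB97M-V/def2-TZVP//B3LYP-D3(BJ)/def2-SVP in the gas phase. The blind forecast of 16.0 kcal/mol for the barrier in electronic energy above the separated molecules at ωB97M-V/def2-TZVP//B3LYP-D3(BJ)/def2-SVP in the gas phase came out 5.1 kcal/mol too high.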